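`C[C:1](=[O:2])/[CH:8]=[CH:7]\[O:4][C:6](=O)C1OCCO1>>C/[C:1]([O:2][C:6](=O)C1OCCO1)=[CH:8]/[CH:7]=[O:4]`

`CC(=O)c1ccc([C:6](=O)[O:4]/[CH:7]=[CH:8]\[C:1](C)=[O:2])cc1>>CC(=O)c1ccc([C:6](=O)[O:2]/[C:1](C)=[CH:8]\[CH:7]=[O:4])cc1`

The pair shown is made of two reactions of a single class: each time, from left to right as drawn, a 1,5-shift of an acyl group between the two oxygens of an enol ester of a 1,3-dicarbonyl compound.

The single change between the two structures is the group on C6: the 1,3-dioxolan-2-yl member carries a saturated five-membered ring with two oxygen atoms, joined to C6 through the ring carbon that lies between those oxygens, and the 4-acetylphenyl member carries a benzene ring, joined to C6 through one ring carbon. On the left-hand side of each reaction stands an enol ester: C1 bears a methyl group and the ketone oxygen O2 and is joined to C8; C8 is double-bonded to C7; C7 carries O4, and O4 is acylated by C6, a carbonyl carbon. On the right-hand side stands the isomeric enol ester, in which O2 carries the acyl group and C7 is an aldehyde carbon. The right-hand side has the new bond O2-C6, and O4-C6 is gone. C1-C8 rises to a double bond and C7-O4 rises to a double bond, while O2-C1 drops to a single bond and C8-C7 drops to a single bond. C6 is an atom whose bonds change, and the varied group stands directly on it on both sides. On the left-hand side that group lies two bonds from O4, on the right-hand side two bonds from O2. The acetyl group on the benzene ring of the 4-acetylphenyl member stands further off, para to the ring carbon that bears C6.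

A reaction energy is, for both members, the difference between the reactant and the product, each at its lowest located minimum, left-hand side subtracted from right-hand side; the level B3LYP-D3(BJ)/def2-SVP and the gas phase are common to the four reaction energies; the same structures, optimised at B3LYP-D3(BJ)/def2-SVP, are used for both kinds of energy, and the harmonic frequencies come from that level; reaction energies are ranked with their signs, the more negative being the lower, and not ranked at 1.0 kcal/mol or less apart; free energy is meant at 298.15 K, with each molecule as an ideal gas at 1 atm. The 1,3-dioxolan-2-yl member has a reaction energy of 4.5 kcal/mol in electronic energy, the 4-acetylphenyl member one of 3.5 kcal/mol, 1.0 kcal/mol from each other: no lower member is named. In free energy, 5.2 kcal/mol is computed as the reaction energy of the 1,3-dioxolan-2-yl member, 3.5 kcal/mol as that of the 4-acetylphenyl member, so that the 4-acetylphenyl member lies 1.7 kcal/mol lower. The difference, the 4-acetylphenyl member's reaction energy less the 1,3-dioxolan-2-yl member's, is what a formal exchange would cost or give: the 4-acetylphenyl member's reaction forwards together with the 1,3-dioxolan-2-yl member's backwards. The 1,3-dioxolan-2-yl member's reaction energy shifts by +0.7 kcal/mol between electronic energy and free energy; the 4-acetylphenyl member's shifts by 0.0 kcal/mol; the difference reads -1.0 kcal/mol in electronic energy and -1.7 kcal/mol in free energy and so changes by 0.7 kcal/mol. The count for this class covers 294 pairs built from 224 reactions: one reaction energy shifts by 0.4 kcal/mol and a pair's difference by 0.4 kcal/mol (median sizes); in eight pairs out of ten the difference changes by 0.8 kcal/mol at most; for the 76 pairs that can be ranked in electronic energy, the ranking in free energy is the same in 54, reversed in none and too close to call in 22; this pair is one of the pairs counted for the class. If a further pair from the class is to be judged, take the difference in free energy to be its value in electronic energy: within 0.8 kcal/mol of that value eight times out of ten; the lower member stays the lower in 54 of 76 pairs that can be ranked; for a single reaction energy the median shift, 0.4 kcal/mol, is not above the 0.4 kcal/mol by which a difference changes; what is measured is the change of the kind of energy, not the error of the harmonic treatment. This pair: a change of 0.7 kcal/mol in the difference, within the 0.8 kcal/mol that covers eight pairs in ten; in electronic energy no lower member can be named, while in free energy the 4-acetylphenyl member lies lower.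

How often such an estimate holds was counted on some computed cases of the class; for further cases it may hold less often.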